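What has to happen for `O=[S@@:6](c1ccc(F)cc1)[O:8][CH2:4][C:7](Cl)=[CH2:9]>>O=[S:6](c1ccc(F)cc1)([CH2:9][C:7](Cl)=[CH2:4])=[O:8]` to go from left to right?

One bond has to form, C9-S6, and one has to break, C4-O8. In the drawing, C9-C7 drops to a single bond, C7-C4 rises to a double bond and O8-S6 rises to a double bond. The chlorine sits on C7, the carbon between C4 and C9. S6 carries a fluorophenyl ring and a second oxygen, and both stay on it. As drawn, from left to right, this step is a [2,3] rearrangement of an allyl sulfinate to an allyl sulfone.

Does all of this run in a single passage, or does an intermediate lie on the way? The path runs in one stage. At the transition state C9, S6, O8, C4 and C7 form a ring of five atoms. How long are the two reacting bonds in that ring? The saddle point has 2.53 Å for C9-S6 and 2.01 Å for C4-O8 at the transition state. The path opens with a C4-O8 distance of 1.42 Å at the reactant end of the path and ends with a C9-S6 distance of 1.84 Å at the product end of the path.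

By bond order is meant the Wiberg bond order in the IAO basis, by charge the IAO charge, at B3LYP-D3(BJ)/def2-SVP. Which of the two has come further at the saddle point? C4-O8 has covered 58% of the way to its product bond order at the transition state, and C9-S6 has covered 30% of the way to its product bond order. In bond orders, the same point has a C4-O8 bond order of 0.40 and a C9-S6 bond order of 0.23. As for the sequence, along the path C9-S6 lags behind C4-O8. And where between reactant and product does that point lie? The saddle point is central. The two forming and breaking bonds have made 44% of their change in bond order on average at the transition state, with a synchronicity of 0.69 at the transition state.

Which atoms carry the charge as C4-O8 stretches? The calculation has O8 with a charge of -0.56 e at the reactant end of the path, then O8 with a charge of -0.73 e at the transition state. On the sulfur the same stretch of path has S6 with a charge of 1.23 e at the reactant end of the path, then S6 with a charge of 1.45 e at the transition state.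

How high is the climb to that saddle point? Unless the sentence names something else, read every energy as electronic energy at ωB97X-D/def2-TZVP on geometries from B3LYP-D3(BJ)/def2-SVP in the gas phase and every barrier as measured from the reactant at its lowest located minimum. The step needs a barrier that comes to 39.7 kcal/mol above the reactant at its lowest located minimum, in electronic energy at ωB97X-D/def2-TZVP//B3LYP-D3(BJ)/def2-SVP in the gas phase. Does a surrounding medium change that height? Going from the gas phase to the SMD (solvation model based on density) continuum model of acetonitrile at B3LYP-D3(BJ)/def2-SVP, in electronic energy, lowers the barrier, counted from the reactant at its lowest located minimum, by 3.8 kcal/mol. And where does the step end? The step closes with a reaction energy that comes to -11.9 kcal/mol between the reactant and the product, each at its lowest located minimum, in electronic energy at ωB97X-D/def2-TZVP//B3LYP-D3(BJ)/def2-SVP in the gas phase.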